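The bonds to be made and broken are named by the labels of the reaction as drawn: `CC(=O)N(C)[CH2:6][CH2:8][S@:4](C)=[O:7]>>CC(=O)N(C)[CH:6]=[CH2:8].C[S:4][OH:7]`. As drawn, from left to right, this step is a sulfoxide syn elimination. Two bonds break, H6-C6 and C8-S4, and one forms, H6-O7, while C6-C8 rises to a double bond and S4-O7 drops to a single bond.

The reactant `CC(=O)N(C)[CH2:6][CH2:8][S@:4](C)=[O:7]` is one open-chain molecule. Its nitrogen bears an acetyl group and a methyl group, and its third bond goes to C6. C6 is a methylene carbon, carrying H6 and a second hydrogen, and it is joined to C8, a second methylene carbon. C8 is joined to the sulfur S4. S4 bears a methyl group, C8 and the oxygen O7, drawn with a double bond, and it is the one stereocentre drawn in the molecule. O7 is joined to no other atom. Along the drawn bonds, C6, C8 and S4 lie between H6 and O7. The hydrogen that moves stands on the carbon next to nitrogen, and the oxygen that receives it stands on sulfur. The acetyl group and both methyl groups hold none of the bonds that change.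

The step gives two molecules. In `[CH2:8]=[CH:6]N(C)C(C)=O` the new double bond C6-C8 joins a carbon that bears the nitrogen and one hydrogen to a terminal methylene carbon. In `C[S:4][OH:7]` the new bond is H6-O7, and S4 now bears the methyl group and O7, a hydroxyl oxygen.

Counted from the reactant at its lowest located minimum; in this class one molecule passes through the saddle point; all at B3LYP-D3(BJ)/def2-SVP in the gas phase, the geometries and harmonic frequencies too. Zero-point energy is what a molecule's vibrations keep at absolute zero; a barrier takes in its change from starting point to saddle point. The barrier goes from 29.3 kcal/mol in electronic energy to 25.1 kcal/mol with zero-point energy: by -4.2 kcal/mol. In the 66 reactions counted for this class the median correction is -4.0 kcal/mol, four in five from -4.3 kcal/mol to -3.6 kcal/mol. Among these reactions a correction of -4.0 kcal/mol brought the electronic barrier to the one with zero-point energy, within a margin of 0.4 kcal/mol, in at least four cases in five. 29.3 kcal/mol less 4.0 kcal/mol leaves 25.3 kcal/mol; computed: 25.1 kcal/mol; the gap, 0.2 kcal/mol, lies inside the margin. This step's electronic barrier is better taken from ωB97M-V/def2-TZVP, which on the same geometries gives 42.4 kcal/mol.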